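In `c12ccc(OC)cc2c(/[CH:11]=[N:8]\c2ccc(F)cc2)c(C)o1.C1CC[N:6]([C:4]2CCOC[CH:3]=2)[C@@H]1[C:1](=O)[OH:2]>>O=[C:1]([O-:2])[C@H]1/[N+:6](CCC1)=[C:4]1/CCOC[C@@H:3]1[C@H:11]([NH:8]c1ccc(F)cc1)c1c(oc2ccc(cc21)OC)C` you have three bonds to name: C11-C3 forms, N8-H2 forms, and H2-O2 breaks. As drawn, C11-N8 turns into a single bond, C4-C3 drops to a single bond, and N6-C4 turns into a double bond. Where is H2? It sits on O2 of the carboxylic acid in the reactant and on N8 in the product. In the product N6 carries a formal positive charge and O2 a formal negative charge. The pyranone proline enamine joins a six-membered ring that holds an oxygen to a five-membered proline ring. What happens here is an addition of a proline enamine to an imine.

So, how high is the barrier of this step, and which of its several numbers do you quote? What happens to that number when the kind of energy changes? And what happens when the zero of the count changes?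

Throughout, barriers start from the separate molecules, as gas-phase electronic energy, unless noted. Behind both energies and geometries stands OrbMol v2 (a neural network potential). The saddle point of this step has a barrier of 3.4 kcal/mol in electronic energy above the separated molecules. The path began from one starting conformer.

Is that the whole answer? Move on to free energy. The treatment of low modes after Grimme gives each vibration an entropy between that of a harmonic oscillator and that of a free rotor, closer to the rotor the softer the vibration, while zero-point energy and enthalpy stay harmonic. With that treatment, the same saddle point has a barrier of 21.4 kcal/mol in free energy (low modes treated after Grimme, 1 atm and 298 K) above the separate molecules. On the scale of free energy, the barrier from the isolated molecules stands 18.0 kcal/mol above its value in electronic energy.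

Now the other question: where does the count begin? For two partners you have two zeros, and you have used one of them. The second zero gives the saddle point a barrier of 18.6 kcal/mol in electronic energy above the two partners' complex. The electronic barrier is 15.2 kcal/mol higher from the two partners' complex than from the separated molecules. The free-energy counterpart is a barrier of 21.0 kcal/mol in free energy above the complex of both partners.

And what lies beyond the saddle point, in the product? The step has a reaction energy that comes to 0.0 kcal/mol in electronic energy from start to end of the path (counted from the reactants' complex, not from the separated molecules). The potential imitates ωB97M-V with def2-TZVPD. The energy of the saddle point was lowered by three tenths of a kcal/mol, a correction fitted to DFT on like steps. The electronic energies hold no zero-point energy, while a hydrogen moves in this step.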